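`COC(=O)[C:9]#[N+:1][N-:5]C.N#C/[CH:3]=[CH:8]/C#N`

The bonds that change lie in a ring of five atoms, C9, N1, N5, C8 and C3, and the step is read from `COC(=O)[C:9]#[N+:1][N-:5]C.N#C/[CH:3]=[CH:8]/C#N>>COC(=O)[C:9]1=[N:1][N:5](C)[C@H:8](C#N)[C@H:3]1C#N`. To name the two molecules, partner A is `C[N-:5][N+:1]#[C:9]C(=O)OC`, which bears N1, N5 and C9, and partner B is `N#C/[CH:3]=[CH:8]/C#N`, which bears C3 and C8. As drawn, two new bonds close this ring: C9-C3 forms, and N5-C8 forms. The drawn triple bond C9-N1 drops to a double bond, and C3-C8 drops to a single bond. C9 carries a methyl ester group and N5 a methyl group, with a formal negative charge on N5 and a formal positive charge on N1. Each of C3 and C8 carries a cyano group.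

Several questions are open. Does the ring close in a single event? How close have the reacting ends come at the saddle point, and where between the two ends of the path does that point lie? Which partner passes electrons to the other?

On the course of the path, the path runs in one stage. The optimised saddle point shows lengths of 2.28 Å for C9-C3 and 2.41 Å for N5-C8 at the transition state. At the end of the path the same contacts appear as C9-C3 measuring 1.53 Å at the product end of the path and N5-C8 measuring 1.48 Å. For what comes next, by bond order is meant the Wiberg bond order in the IAO basis, by charge the IAO charge, at B3LYP-D3(BJ)/def2-SVP. Within that description, on average the two forming bonds stand at 22% of their change in bond order at the transition state, and the calculation assigns a synchronicity of 0.86 at the transition state. As to its place on the path, the saddle point is early.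

The direction of electron flow can be asked of the frontier orbitals and of the charges. For the orbitals, the gap from the HOMO of partner A to the LUMO of partner B at B3LYP-D3(BJ)/def2-SVP, 3.3 eV, is smaller than the gap from the HOMO of partner B to the LUMO of partner A at B3LYP-D3(BJ)/def2-SVP, 7.3 eV. In the charges, partner A has given up 0.16 e of charge at the transition state.

What does it cost to bend each partner into shape? For the energies, the level is ωB97M-V/def2-TZVP//B3LYP-D3(BJ)/def2-SVP in the gas phase and the energies are given in free energy (harmonic, 1 atm), unless something else is named; a barrier is counted from the complex of the two partners. In the distortion analysis, the electronic distortion energy of partner B at B3LYP-D3(BJ)/def2-SVP in the gas phase, 3.9 kcal/mol, is smaller than that of partner A, 11.6 kcal/mol. Set against these costs is an electronic interaction energy of -19.6 kcal/mol between the two distorted partners at the transition state at B3LYP-D3(BJ)/def2-SVP in the gas phase.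

How high is the climb, and where does the step end? The computed profile has a barrier in free energy (harmonic, 1 atm) above the complex of the two partners at ωB97M-V/def2-TZVP//B3LYP-D3(BJ)/def2-SVP in the gas phase that comes to 10.5 kcal/mol. The step ends with a reaction energy in free energy (harmonic, 1 atm) between the minima at the two ends of the path at ωB97M-V/def2-TZVP//B3LYP-D3(BJ)/def2-SVP in the gas phase that comes to -51.3 kcal/mol.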